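Two bonds have to be made in `C/[N+:3]([CH2-:5])=[CH:9]\[C:6](C)=[O:1].C[C:7]#[C:2]c1ncco1>>C[N:3]1[CH2:5][C:2](c2ncco2)=[C:7](C)[C@H:9]1[C:6](C)=[O:1]`: C9-C7 and C5-C2. The step drawn here, read from left to right, is a 1,3-dipolar cycloaddition of an azomethine ylide to an alkyne. What can be read from the drawing alone? C5 is the methylene end on N3, and C9 is the carbon doubly bonded to N3, bearing the carbonyl group of C6 and O1. N3 also carries a methyl group. In the alkyne, C7 carries a methyl group and C2 carries the oxazole ring. The new bonds C9-C7 and C5-C2 close a five-membered ring of N3, C5, C2, C7 and C9. C7-C2, a triple bond on the left, is drawn as a double bond on the right, and N3-C9 drops from a double bond to a single bond.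

The drawing leaves the energies open, and a sceptic wants them stated. How high is the saddle point? What is the reaction energy? How far do these figures differ from level to level? Structures have to come before any of that. The saddle point, with the carbonyl group of C6 and O1 s-cis to the reacting N3-C9 double bond, and the minima on both sides were optimised at B3LYP-D3(BJ)/def2-SVP; each further level here is a single point on those structures.

A barrier also needs its terms stated: the level is B3LYP-D3(BJ)/def2-SVP in the gas phase, the energies are given in electronic energy and a barrier is counted from the complex of the two partners, unless something else is named. What, then, does the level of the optimisation itself say? The step has to pass a 10.3 kcal/mol barrier above the complex of the two partners, in electronic energy at B3LYP-D3(BJ)/def2-SVP in the gas phase. And what separates the two ends of the path? The calculation gives a -55.5 kcal/mol reaction energy between the minima at the two ends of the path, in electronic energy at B3LYP-D3(BJ)/def2-SVP in the gas phase.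

A careful reader changes one thing at a time, beginning with the levels that keep the basis set of the optimisation. What does B3LYP/def2-SVP say? The step now has a 13.3 kcal/mol barrier above the complex of the two partners, in electronic energy at B3LYP/def2-SVP//B3LYP-D3(BJ)/def2-SVP in the gas phase. Beside that barrier stands a -52.0 kcal/mol reaction energy between the minima at the two ends of the path, in electronic energy at B3LYP/def2-SVP//B3LYP-D3(BJ)/def2-SVP in the gas phase. How far is this from the opening figure? From B3LYP-D3(BJ)/def2-SVP to B3LYP/def2-SVP//B3LYP-D3(BJ)/def2-SVP the barrier, counted from the complex of the two partners, rises by 3.0 kcal/mol; both barriers are in electronic energy in the gas phase.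

And what of ωB97X-D/def2-SVP, a functional of another name? Its answer for the step is an 11.8 kcal/mol barrier above the complex of the two partners, in electronic energy at ωB97X-D/def2-SVP//B3LYP-D3(BJ)/def2-SVP in the gas phase. For the two ends there is a -65.5 kcal/mol reaction energy between the minima at the two ends of the path, in electronic energy at ωB97X-D/def2-SVP//B3LYP-D3(BJ)/def2-SVP in the gas phase. What is the shift this time? From B3LYP-D3(BJ)/def2-SVP to ωB97X-D/def2-SVP//B3LYP-D3(BJ)/def2-SVP the barrier, counted from the complex of the two partners, rises by 1.5 kcal/mol; both barriers are in electronic energy in the gas phase.

One question remains: what happens when the basis set changes and the name of the functional stays, as in B3LYP-D3(BJ)/def2-TZVP? The step then has a 10.6 kcal/mol barrier above the complex of the two partners, in electronic energy at B3LYP-D3(BJ)/def2-TZVP//B3LYP-D3(BJ)/def2-SVP in the gas phase. The path ends with a -51.2 kcal/mol reaction energy between the minima at the two ends of the path, in electronic energy at B3LYP-D3(BJ)/def2-TZVP//B3LYP-D3(BJ)/def2-SVP in the gas phase. What is left to ask is the size of the shift, and from B3LYP-D3(BJ)/def2-SVP to B3LYP-D3(BJ)/def2-TZVP//B3LYP-D3(BJ)/def2-SVP the barrier, counted from the complex of the two partners, moves by 0.3 kcal/mol: the two values count as about the same; both barriers are in electronic energy in the gas phase. Outside that comparison, ωB97M-V/def2-TZVP, which benchmarks usually find more accurate, gives this step a reaction energy of -64.3 kcal/mol on the same geometries.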